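In `N[O:5][C:6](=[O:1])[CH:8]=[CH2:9]>>N[O:5][CH2:9][CH:8]=[C:6]=[O:1]`, C9-O5 is the bond to be made and C6-O5 the bond to be broken. In this step a carbon-oxygen bond forms, a carbon-oxygen bond breaks, a carbon-carbon single bond becomes a double bond and a carbon-carbon double bond becomes a single bond; the steps of its class, steps that start from one molecule, taken from two public data sets and computed anew, all share this pattern of bonds between the same elements. For the class it counts which bonds change and which of them share an atom, nothing else in the molecule; no member has more than 10 non-hydrogen atoms. The reactant is an acyclic molecule of six non-hydrogen atoms. C6 is its carbonyl carbon: it bears O1 by a double bond, and O5 and C8 by single bonds. C8 carries one hydrogen and a double bond to C9, and C9 is the terminal methylene carbon with two hydrogens. O5 links C6 to an amino group, whose nitrogen bears two hydrogens. In the step, O5 passes from one end of the three-carbon unit C6, C8, C9 to the other end. C8-C9 drops to a single bond, and C6-C8 rises to a double bond. The product is an isomer of the reactant, a ketene: C6 bears double bonds to both C8 and O1, and C9, a methylene carbon, bears O5 with its amino group. Neither structure as drawn holds a ring, and neither bears a formal charge. At the saddle point four of the five labelled atoms form a ring, and the other labelled atom lies outside it. Both barriers are electronic energies in the gas phase, counted from the minimum at the reactant end of the path, on geometries from B3LYP-D3(BJ)/def2-SVP. The barrier of this step: 59.3 kcal/mol at B3LYP-D3(BJ)/def2-SVP; 61.9 kcal/mol at ωB97M-V/def2-TZVP; the move, +2.6 kcal/mol. Its class, 302 steps computed alike, has a median of +0.7 kcal/mol for that change, with eight of ten from -1.5 kcal/mol to +4.4 kcal/mol: this step lies inside that span. A median move of +0.7 kcal/mol is less than the scatter around it: the allowance counts for more than the median; for a next step of this class computed alike, add the class's median to its barrier at B3LYP-D3(BJ)/def2-SVP and allow 3.7 kcal/mol either way for the barrier at ωB97M-V/def2-TZVP: in the class itself that held for eight of ten or more of the steps. With nothing added this step's barriers at B3LYP-D3(BJ)/def2-SVP and at ωB97M-V/def2-TZVP lie 2.6 kcal/mol apart; the class's median added gives a sum of 60.0 kcal/mol, 1.9 kcal/mol away: within the allowance. This step is itself among the 302 steps counted.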